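Start at the reactant end of the path, where no bond has started to change, and take nothing on trust: the step as drawn is `C1CC1C1CC[C:6](=[O+:8][O-:1])CC1>>C1CC1C1CC[C:6]2(CC1)[O:1][O:8]2`. The step drawn here, read from left to right, is a closure of a carbonyl oxide to a dioxirane.

What can be read off the drawing alone? The reactant is `C1CC1C1CC[C:6](=[O+:8][O-:1])CC1`. It carries a six-membered carbon ring with a cyclopropyl group on it. C6 is the ring atom across from the carbon that bears the cyclopropyl group. C6 has a double bond to O8. O8 bears the formal positive charge and is singly bonded to O1, which stands at the end of the chain and bears the formal negative charge. C6 and O1 share no bond at this end of the path.

Now the other side. The product is `C1CC1C1CC[C:6]2(CC1)[O:1][O:8]2`. It holds a three-membered ring of one carbon and two oxygens, and it bears no formal charge. That carbon is C6, shared with the carbon ring of the reactant. The cyclopropyl group is drawn alike on both sides. So the drawing asks for this: C6-O1 forms, and C6-O8 drops to a single bond. The two oxygens are drawn singly bonded to each other on both sides.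

A drawing carries structures and nothing beyond them. Energies and positions on the path come from the calculation, and its terms come next. Unless something else is named, barriers are counted from the minimum at the reactant end of the path and given in electronic energy, in the gas phase, at B3LYP-D3(BJ)/def2-SVP. The bond orders are of Wiberg's kind, in the IAO basis.

Where does the transition state lie? 7% of the stretch of the path in which the bonds change lies before the transition state. How far has the bond change come at that saddle point? Judged by how far the bond change has come at the transition state, 12% (under 40% early, over 60% late), the transition state is early; the per cent of the stretch says where it lies on the way, which is another measure. What separates C6 from O1 at that point of the path? The point at 7% of the stretch of the path in which the bonds change has an electronic energy at B3LYP-D3(BJ)/def2-SVP in the gas phase of 22.1 kcal/mol above the minimum at the reactant end of the path, with 1.99 Å for C6-O1 (bond order 0.38).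

How high is the barrier, and what does a second level of theory make of it? The calculation gives a barrier that comes to 22.1 kcal/mol above the minimum at the reactant end of the path, in electronic energy at B3LYP-D3(BJ)/def2-SVP in the gas phase, beside a barrier that comes to 19.3 kcal/mol above the minimum at the reactant end of the path, in electronic energy at ωB97M-V/def2-TZVP//B3LYP-D3(BJ)/def2-SVP in the gas phase. The path runs in one stage.

At what position has C6-O1 made half of its change? C6-O1 has made half of its change by 39% of the stretch of the path in which the bonds change. And what stands between C6 and O1 at the close of the stretch in which the bonds change? The point at 99% of the stretch of the path in which the bonds change has an electronic energy at B3LYP-D3(BJ)/def2-SVP in the gas phase of 9.4 kcal/mol below the minimum at the reactant end of the path, with 1.46 Å for C6-O1 (bond order 0.89). From the point at 99% of that stretch the energy has 11.6 kcal/mol yet to fall to the minimum at the product end of the path. The whole step comes out with a -21.0 kcal/mol reaction energy between the minima at the two ends of the path, in electronic energy at B3LYP-D3(BJ)/def2-SVP in the gas phase.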